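Let us put the step on the board and read off what sits on each reacting atom: `C[C:3]#[N+:2][N-:7]/[C:4](C)=[N:1]/C1CCCC1>>C[c:3]1[n:2][n:7][c:4](C)[n:1]1C1CCCC1`. On the left, C3 carries a methyl group and is drawn with a triple bond to N2, which bears the positive formal charge. N7 bears the negative formal charge, and neither N2 nor N7 carries a substituent. C4 carries the second methyl group and is drawn with a double bond to N1, and N1 carries the cyclopentyl ring.

As drawn, from left to right, this step is a ring closure of an N-imidoyl nitrile imine to a 4H-1,2,4-triazole.

We have an open chain of five atoms, C3, N2, N7, C4 and N1, whose two ends meet: C3-N1 is the new bond, and it closes the ring. The product is a five-membered ring of two carbon atoms and three nitrogen atoms, and its drawing has no formal charges. So how high is the saddle point between these two minima? When one of us quotes a barrier for this closure, which number is meant, given that one saddle point can carry several? And where does each term put that number as we add them one at a time?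

Let us fix our footing. What follows is electronic energy at ωB97M-V/def2-TZVP on geometries from B3LYP-D3(BJ)/def2-SVP in the gas phase wherever nothing else is named, with each barrier counted from the reactant at its lowest located minimum. We start with the bare electronic energy. For this closure, the calculation finds a barrier in electronic energy above the reactant at its lowest located minimum at ωB97M-V/def2-TZVP//B3LYP-D3(BJ)/def2-SVP in the gas phase that comes to 3.8 kcal/mol.

Now we add the first term. Zero-point energy is the vibrational energy that every molecule retains in its lowest vibrational state. With that term included, the closure stands at a barrier in electronic energy with zero-point energy above the reactant at its lowest located minimum at ωB97M-V/def2-TZVP//B3LYP-D3(BJ)/def2-SVP in the gas phase that comes to 3.4 kcal/mol. Going from electronic energy to electronic energy with zero-point energy at B3LYP-D3(BJ)/def2-SVP in the gas phase moves the barrier, counted from the reactant at its lowest located minimum, by 0.4 kcal/mol, which counts as about the same.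

Enthalpy is the next entry on the board. Here the climb comes out as a barrier in enthalpy above the reactant at its lowest located minimum at ωB97M-V/def2-TZVP//B3LYP-D3(BJ)/def2-SVP in the gas phase that comes to 2.8 kcal/mol.

Free energy follows, with every mode treated as harmonic. The computed saddle point now lies at a barrier in free energy (harmonic, 1 atm) above the reactant at its lowest located minimum at ωB97M-V/def2-TZVP//B3LYP-D3(BJ)/def2-SVP in the gas phase that comes to 5.1 kcal/mol. Going from electronic energy to free energy (harmonic, 1 atm) at B3LYP-D3(BJ)/def2-SVP in the gas phase raises the barrier, counted from the reactant at its lowest located minimum, by 1.3 kcal/mol.

What happens when we change the treatment of the low modes? The closure then stands at a barrier in free energy (low modes after Grimme, 1 atm) above the reactant at its lowest located minimum at ωB97M-V/def2-TZVP//B3LYP-D3(BJ)/def2-SVP in the gas phase that comes to 4.3 kcal/mol. Going from electronic energy to free energy (low modes after Grimme, 1 atm) at B3LYP-D3(BJ)/def2-SVP in the gas phase moves the barrier, counted from the reactant at its lowest located minimum, by 0.5 kcal/mol, which counts as about the same.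

The standard state is the last thing we switch. The two treatments of the modes then give a barrier in free energy (harmonic, 1 M) above the reactant at its lowest located minimum at ωB97M-V/def2-TZVP//B3LYP-D3(BJ)/def2-SVP in the gas phase that comes to 5.1 kcal/mol and a barrier in free energy (low modes after Grimme, 1 M) above the reactant at its lowest located minimum at ωB97M-V/def2-TZVP//B3LYP-D3(BJ)/def2-SVP in the gas phase that comes to 4.3 kcal/mol.

Where does the closure lead? The step has a -62.2 kcal/mol reaction energy in electronic energy between the minima at the two ends of the path at ωB97M-V/def2-TZVP//B3LYP-D3(BJ)/def2-SVP in the gas phase. The same path shows a -55.6 kcal/mol reaction energy in electronic energy between the minima at the two ends of the path at B3LYP-D3(BJ)/def2-SVP in the gas phase.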